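`[cH:10]1[cH:1][cH:8][n:6][n:11][cH:7]1.C/[CH:4]=[CH:2]/C>>C[C@H:4]1[C@@H:8]2[CH:1]=[CH:10][C@@H:7]([N:11]=[N:6]2)[C@@H:2]1C`

`[cH:10]1[cH:1][cH:8][n:6][n:11][cH:7]1.COB(OC)/[CH:2]=[CH:4]/C>>COB(OC)[C@H:2]1[C@H:7]2[CH:10]=[CH:1][C@H:8]([N:6]=[N:11]2)[C@@H:4]1C`

The two reactions drawn here belong to one class: read from left to right, each is a Diels-Alder reaction of an azine with an alkene or allene.

In the methyl member and the dimethoxyboryl member alike, the azine is pyridazine, a six-membered ring running C10, C1, C8, N6, N11, C7, with the two nitrogens adjacent. C8 and C7, each bonded to one nitrogen, stand opposite each other in the ring. The alkene in each carries its double bond between C4 and C2, and C4 bears a methyl group in both members. Two bonds form, C8-C4 and C7-C2, and none breaks. C4-C2 drops to a single bond. Inside the ring, N6-N11 and C10-C1 rise to double bonds, and C8-N6, N11-C7, C1-C8 and C10-C7 drop to single bonds. One group separates the members, and it stands on C2, an atom that takes on a new bond: a second methyl group in the methyl member, a dimethoxyboryl group in the dimethoxyboryl member, whose boron is bonded directly to C2 and carries two methoxy groups. Each product is a bicycle with C7 and C8 as bridgeheads, joined by three bridges of two atoms each: N6-N11, C10-C1 and C4-C2. Both nitrogens stay in the product, and the group on C2 stands on the saturated bridge, next to C7.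

Two barriers that lie 1.0 kcal/mol or less apart count as too close to call; the barriers are given in electronic energy, all of them at B3LYP-D3(BJ)/def2-SVP; for either member a barrier is the height above the separated molecules; no structure is optimised anew in the solvent model: the geometries are the gas-phase ones.

In the gas phase the barrier is 24.2 kcal/mol for the methyl member and 20.7 kcal/mol for the dimethoxyboryl member, a gap of 3.5 kcal/mol with the dimethoxyboryl member as the lower.

The methyl member comes to a barrier of 25.5 kcal/mol in a conductor-like polarizable continuum model of acetonitrile, the dimethoxyboryl member to one of 22.7 kcal/mol: the two lie 2.8 kcal/mol apart, and the dimethoxyboryl member has the lower barrier.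

From the gas phase to the conductor-like model of acetonitrile the methyl member's barrier moves by +1.3 kcal/mol and the dimethoxyboryl member's by +2.0 kcal/mol; taken as the dimethoxyboryl member's barrier less the methyl member's, the gap is -3.5 kcal/mol in the gas phase and -2.8 kcal/mol in the conductor-like model of acetonitrile, a move of 0.7 kcal/mol.

Taking the counted pairs of the class together, 406 pairs of 314 reactions, the same change of medium moves a barrier by 1.1 kcal/mol in the median and a pair's gap by 0.7 kcal/mol, sizes without sign; eight of ten gaps move by 1.4 kcal/mol or less; of the 254 pairs whose gap is called in the gas phase, the order in the conductor-like model of acetonitrile is the same in 192, the reverse in 5 and too close to call in 57; the count takes in this pair too.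

Should a further pair of this class come up, the gap in the conductor-like model of acetonitrile is usually found within 1.4 kcal/mol of the gap in the gas phase; against a gap's 0.7 kcal/mol, a barrier's own median move is 1.1 kcal/mol: more, but not twice as much; these numbers are on the change of medium alone, not on how true the continuum model is.

With 0.7 kcal/mol, the move of this pair's gap lies within the allowance of 1.4 kcal/mol; the pair's order holds: the dimethoxyboryl member has the lower barrier in the gas phase and in the conductor-like model of acetonitrile.

How often such an estimate holds was counted on some computed cases of the class; for further cases it may hold less often.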